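Start from the drawing: `CC[N-:3]/[N+:6](C)=[N:4]/C.N#CC[C:9]#[CH:8]>>CC[N:3]1[N:6](C)[N:4](C)[CH:8]=[C:9]1CC#N`. N3 carries an ethyl group and the formal negative charge, N4 carries a methyl group, and N6, between them, carries a methyl group and the formal positive charge. On the other partner, C8 is the end of the triple bond and bears its hydrogen, while C9 bears the cyanomethyl group. Two bonds form, N4-C8 and N3-C9. The product holds a five-membered ring. As drawn, from left to right, this step is a 1,3-dipolar cycloaddition of an azimine to an alkyne.

Before any barrier for this step is quoted, what has to be known? Which kind of energy does it use, and from which starting point is it counted? The terms need fixing at the outset: here the level is ωB97M-V/def2-TZVP//B3LYP-D3(BJ)/def2-SVP in the gas phase, energies are told in electronic energy and a barrier is measured from the separated molecules, save where something else is named. The calculation gives a 15.2 kcal/mol barrier in electronic energy above the separated molecules at ωB97M-V/def2-TZVP//B3LYP-D3(BJ)/def2-SVP in the gas phase.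

What happens once the bare electronic energy is left behind? Zero-point energy enters next, and the step shows a 16.6 kcal/mol barrier in electronic energy with zero-point energy above the separated molecules at ωB97M-V/def2-TZVP//B3LYP-D3(BJ)/def2-SVP in the gas phase. And enthalpy? Here the step has a 16.1 kcal/mol barrier in enthalpy above the separated molecules at ωB97M-V/def2-TZVP//B3LYP-D3(BJ)/def2-SVP in the gas phase. Free energy is the next thing to ask for, and it brings a 29.2 kcal/mol barrier in free energy (harmonic, 1 atm) above the separated molecules at ωB97M-V/def2-TZVP//B3LYP-D3(BJ)/def2-SVP in the gas phase.

A sceptic then asks how the soft vibrations were handled. The treatment of low modes after Grimme gives each vibration an entropy between that of a harmonic oscillator and that of a free rotor, the softer the vibration the closer to the rotor, while zero-point energy and enthalpy stay harmonic. With that treatment the step shows a 30.1 kcal/mol barrier in free energy (low modes after Grimme, 1 atm) above the separated molecules at ωB97M-V/def2-TZVP//B3LYP-D3(BJ)/def2-SVP in the gas phase. Does the standard state matter as well? The harmonic count then comes to a 27.3 kcal/mol barrier in free energy (harmonic, 1 M) above the separated molecules at ωB97M-V/def2-TZVP//B3LYP-D3(BJ)/def2-SVP in the gas phase, and the low-mode count to a 28.2 kcal/mol barrier in free energy (low modes after Grimme, 1 M) above the separated molecules at ωB97M-V/def2-TZVP//B3LYP-D3(BJ)/def2-SVP in the gas phase.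

All of these counts start from the separated molecules. What happens when the count starts from the complex of the two partners? From there the calculation has a 20.9 kcal/mol barrier in electronic energy above the complex of the two partners at ωB97M-V/def2-TZVP//B3LYP-D3(BJ)/def2-SVP in the gas phase. In free energy, the same start yields a 23.6 kcal/mol barrier in free energy (harmonic, 1 atm) above the complex of the two partners at ωB97M-V/def2-TZVP//B3LYP-D3(BJ)/def2-SVP in the gas phase. How far apart do the two zeros lie? Counted from the complex of the two partners the barrier in electronic energy at B3LYP-D3(BJ)/def2-SVP in the gas phase is 8.3 kcal/mol higher than counted from the separated molecules. One caution: in a basis of this size each partner borrows the other's basis functions once the two are close, which lowers the complex and the transition state by a few kcal/mol against the separated molecules (basis-set superposition).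

Where does the step lead? The path shows a reaction energy that comes to -43.6 kcal/mol in electronic energy between the minima at the two ends of the path at B3LYP-D3(BJ)/def2-SVP in the gas phase. The same path has a reaction energy that comes to -45.5 kcal/mol in electronic energy between the minima at the two ends of the path at ωB97M-V/def2-TZVP//B3LYP-D3(BJ)/def2-SVP in the gas phase.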